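The forecaster pictured the step at once as a hydroxyl group wandering along a three-carbon unit within one molecule. The reactant is `C=C=C(O)C(N)(O)O`, and the labelled reaction reads `C=[C:2]=[C:8](O)[C:5](N)(O)[OH:7]>>C=[C:2]([OH:7])/[C:8](O)=[C:5](\N)O`. As drawn, O7 is the oxygen of one of the two hydroxyl groups on C5, a saturated carbon that also carries an amino group. C5 is joined to C8, which bears a hydroxyl group of its own and is one end of the allene. C2 is the central carbon of that allene. In the product `C=[C:2]([OH:7])/[C:8](O)=[C:5](\N)O` the oxygen O7 sits on C2. C2-O7 is the new bond, and C5-O7 is lost. The reacting atoms C2, C8, C5 and O7 close a ring of four atoms at the transition state.

The forecaster reasoned that a ring of this size would make the shift costly in itself, and that the oxygen would have to bridge two carbons lying well apart in the reactant. It argued that the substituents should ease the matter. In the forecaster's view the amino group and the remaining hydroxyl group on C5 would support the positive charge that should develop there while the oxygen departs. The forecaster thought that the central allene carbon would take up an incoming oxygen readily, and that the hydroxyl group on C8 should help to direct the attack there, though the latter idea is probably mistaken, since that group is a π donor and makes C2 more nucleophilic, not more electrophilic. The forecaster concluded that the transition state would have the character of an ion pair, with O7 expected to hang between two positively charged carbons. Both partial bonds to oxygen should then be long, the forecaster judged, and the breaking one was expected to be the shorter of the two. The barrier was expected to stay well under that of an unassisted shift of the same kind, yet the forecaster thought that the four-membered arrangement and the separation of charge without a surrounding medium would keep it from being small. The transition state was expected to lie midway between reactant and product.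

The geometry of the saddle point comes first. For the bond being made, the optimised structure has C2-O7 measuring 1.82 Å at the transition state, against C2-O7 measuring 1.38 Å at the product end of the path. On this distance, the blind forecast of 2.10 Å for C2-O7 at the transition state is 0.28 Å longer than the calculated value. The bond being given up starts from C5-O7 measuring 1.40 Å at the reactant end of the path, and the saddle point shows C5-O7 measuring 1.99 Å at the transition state. The forecast of 2.02 Å for C5-O7 is 0.03 Å longer than the calculated value and counts as a hit. Set side by side, C5-O7 at the transition state, 1.99 Å, is longer than C2-O7, 1.82 Å. The forecast that the breaking bond would be the shorter of the two does not hold.

How far each bond has come is a question for the bond orders, and a convention has to be named for them: the bond orders are of Wiberg's kind, in the IAO basis and the charges are IAO charges, at B3LYP-D3(BJ)/def2-SVP. The two bonds to oxygen carry a bond order of 0.48 for C2-O7 at the transition state and a bond order of 0.36 for C5-O7. Along the carbon chain the analysis yields a bond order of 1.57 for C8-C2 and a bond order of 1.04 for C8-C5. Expressed as progress, C2-O7 stands at 47% of its change in bond order, while C5-O7 stands at 63% of its change in bond order. At the transition state, C5-O7 is further along than C2-O7. The same analysis assigns a synchronicity of 0.86 at the transition state, and the path runs in one stage. For the pair of bonds as a whole, the two forming and breaking bonds have made 55% of their change in bond order on average at the transition state. Regarding the place of the saddle point along the path, the blind forecast that the transition state would be central holds: the transition state is central.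

The charges can be followed atom by atom from the reactant to the saddle point. The migrating oxygen goes from -0.54 e on O7 at the reactant end of the path to -0.60 e on O7 at the transition state. The carbon it leaves has 0.50 e on C5 at the reactant end of the path and 0.45 e on C5 at the transition state. The carbon that receives it has -0.09 e on C2 at the reactant end of the path and 0.09 e on C2 at the transition state.

What remains is the energy, and here too the convention is stated once: the level is ωB97M-V/def2-TZVP//B3LYP-D3(BJ)/def2-SVP in the gas phase and the energies are given in electronic energy, unless something else is named; a barrier is counted from the minimum at the reactant end of the path. Between the two minima the calculation finds a reaction energy in electronic energy between the minima at the two ends of the path at ωB97M-V/def2-TZVP//B3LYP-D3(BJ)/def2-SVP in the gas phase that comes to -8.7 kcal/mol. The climb to the four-membered saddle point comes out as a barrier of 63.2 kcal/mol in electronic energy above the minimum at the reactant end of the path at ωB97M-V/def2-TZVP//B3LYP-D3(BJ)/def2-SVP in the gas phase. As to the height, the blind forecast of 36.0 kcal/mol for the barrier in electronic energy above the minimum at the reactant end of the path at ωB97M-V/def2-TZVP//B3LYP-D3(BJ)/def2-SVP in the gas phase lies 27.2 kcal/mol under the calculated value.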